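`[OH:3][CH2:4][CH2:5][CH3:6]`

Propanol is drawn as an unbranched chain with a hydroxyl group on C4 at one end, a methyl group, C6, at the other, and the methylene carbon C5 between them: `[OH:3][CH2:4][CH2:5][CH3:6]>>[CH2:6]=[CH2:5].[O:3]=[CH2:4].[H][H]`. A hydrogen-hydrogen bond forms, a carbon-carbon bond breaks, a carbon-hydrogen bond breaks, a hydrogen-oxygen bond breaks, a carbon-carbon single bond becomes a double bond and a carbon-oxygen single bond becomes a double bond: this step and the other members of its class, steps that start from one molecule, taken from two public data sets and computed anew, share this pattern of bonds. For the class it counts which bonds change and which of them share an atom, nothing else in the molecule; no member has more than 8 non-hydrogen atoms. O3 bears only H3 and C4. C4 and C5 each carry two hydrogens, and C6 carries three, of which H6 is the one that reacts. The four non-hydrogen atoms of the molecule are all reacting atoms, and the two reacting hydrogens sit at opposite ends of the chain. Three bonds break: O3-H3 at one end, C6-H6 at the other, and C5-C4 in the middle of the chain. One bond forms, H6-H3, between the two hydrogens released from O3 and C6. At the saddle point the reacting atoms H3, O3, C4, C5, C6 and H6 form a ring of six atoms. On the product side C6-C5 rises to a double bond, and C5 and C6 each bear two hydrogens in ethene; C4-O3 rises to a double bond, and C4 bears two hydrogens in formaldehyde; H3 and H6 bear only each other in a hydrogen molecule. Counted from the minimum at the reactant end of the path: electronic energies, gas phase, geometries from B3LYP-D3(BJ)/def2-SVP throughout. At M06-2X/def2-TZVP this step's barrier is 91.8 kcal/mol, at ωB97M-V/def2-TZVP 92.1 kcal/mol: a move by +0.3 kcal/mol. Among the 42 steps of its class computed alike the median move is +0.2 kcal/mol; between -1.0 kcal/mol and +0.6 kcal/mol lie eight of ten: this step lies inside that span. The class's median move is small, +0.2 kcal/mol, so it is the allowance that counts; for a next step computed alike expect the barrier at ωB97M-V/def2-TZVP within 1.2 kcal/mol of its barrier at M06-2X/def2-TZVP plus the class's median: in the class itself that held for eight of ten or more of the steps. On this step itself the barrier at M06-2X/def2-TZVP lies 0.3 kcal/mol from the one at ωB97M-V/def2-TZVP; the median added brings it to 92.0 kcal/mol, 0.1 kcal/mol away: within the allowance. The 42 steps counted include this step.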